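The reacting end of the nitrone `COc1cccc(/[CH:8]=[N+:4](/C)[O-:9])c1` is a chain of three atoms: C8, N4 and O9. C8 carries one hydrogen and a benzene ring with a methoxy group meta to the point of attachment. N4 carries a methyl group and the formal positive charge, and O9, bonded to N4, carries the formal negative charge. The partner `C[C:1]#[C:6]Br` is an alkyne: a triple bond joins C1, which carries a methyl group, to C6, which carries a bromine.

Which atoms can meet? C8 and O9 are the two ends of the chain, and C1 and C6 are the two ends of the triple bond. Two new bonds close a ring, and there are two ways of pairing the ends. One is the bromo-bearing carbon at oxygen path, `COc1cccc(/[CH:8]=[N+:4](/C)[O-:9])c1.C[C:1]#[C:6]Br>>COc1cccc([C@@H:8]2[N:4](C)[O:9][C:6](Br)=[C:1]2C)c1`, where C8-C1 and O9-C6 form. The other is the bromo-bearing carbon at carbon path, `COc1cccc(/[CH:8]=[N+:4](/C)[O-:9])c1.C[C:1]#[C:6]Br>>COc1cccc([C@@H:8]2[N:4](C)[O:9][C:1](C)=[C:6]2Br)c1`, where C8-C6 and O9-C1 form. On either path C8-N4 drops to a single bond, and the new ring holds five atoms: C8, N4, O9 and the two alkyne carbons, which stay joined by a double bond. The product `COc1cccc([C@H:8]2[C:1](C)=[C:6](Br)[O:9][N:4]2C)c1` has the bromine on the carbon next to O9, and the product `COc1cccc([C@H:8]2[C:6](Br)=[C:1](C)[O:9][N:4]2C)c1` has it on the carbon next to C8.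

Which pairing should have the lower barrier? The forecaster reasoned that polarity should decide between the two. It reasoned that the bromine would pull electron density from C6 through its bond and push density through its lone pairs onto C1. The forecaster expected C6 to be the electron-poor end of the alkyne and C1 the electron-rich end, with the methyl group adding its weak donation. On the nitrone, the oxygen should be the nucleophilic end and C8 the electrophilic end. Matching the two should bring O9 onto C6 and C8 onto C1. The forecaster expected that the bromo-bearing carbon at oxygen path would have the lower barrier, and it guessed a figure for the gap.

How high are the two barriers? Energies are given in electronic energy at ωB97M-V/def2-TZVP//B3LYP-D3(BJ)/def2-SVP in the gas phase and a barrier is counted from the separated molecules, unless something else is named. The blind forecast that the bromo-bearing carbon at oxygen path would have the lower barrier does not hold: the barrier in electronic energy above the separated molecules at ωB97M-V/def2-TZVP//B3LYP-D3(BJ)/def2-SVP in the gas phase on the bromo-bearing carbon at carbon path, 14.2 kcal/mol, is lower than that on the bromo-bearing carbon at oxygen path, 15.7 kcal/mol. On the size of the gap, the blind forecast of 2.0 kcal/mol for the gap by which the bromo-bearing carbon at oxygen path would lie below the other, both barriers taken in electronic energy above the separated molecules at ωB97M-V/def2-TZVP//B3LYP-D3(BJ)/def2-SVP in the gas phase, came out 3.5 kcal/mol too large.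

What stands between the paths, then? The barrier in electronic energy above the separated molecules at ωB97M-V/def2-TZVP//B3LYP-D3(BJ)/def2-SVP in the gas phase of the bromo-bearing carbon at oxygen path lies 1.5 kcal/mol above that of the bromo-bearing carbon at carbon path. In the calculation, the bromo-bearing carbon at carbon path is favoured over the bromo-bearing carbon at oxygen path, of the paths computed.

What do the two saddle points look like? On each path the reacting atoms form a ring of five atoms. Where C8 meets C1 and O9 meets C6, the optimised structure has lengths of 2.28 Å for C8-C1 and 2.04 Å for O9-C6 at the transition state of the bromo-bearing carbon at oxygen path. Where C8 meets C6 and O9 meets C1, it has lengths of 2.22 Å for C8-C6 and 2.12 Å for O9-C1 at the transition state of the bromo-bearing carbon at carbon path.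

How far have the bonds come at these points? Bond orders are Wiberg bond orders in the IAO basis, at B3LYP-D3(BJ)/def2-SVP. Along the reaction coordinate, the transition state is early in both paths. Within the pair at oxygen, O9-C6 and C8-C1 are about equally far along at the transition state of the bromo-bearing carbon at oxygen path. Setting one saddle point beside the other, the two paths are about the same in the mean share of their change in bond order that the two forming bonds have made and the synchronicity, all at the transition state.

What remains is the ends of the paths and the geometries themselves. Each path closes on its own ring product, and the reaction energy in electronic energy between the separate, relaxed molecules of the two sides at ωB97M-V/def2-TZVP//B3LYP-D3(BJ)/def2-SVP in the gas phase on the bromo-bearing carbon at carbon path, -52.2 kcal/mol, is lower than that on the bromo-bearing carbon at oxygen path, -49.8 kcal/mol. The geometries carry barriers of their own as well, and the barrier in electronic energy above the separated molecules at B3LYP-D3(BJ)/def2-SVP in the gas phase on the bromo-bearing carbon at carbon path, 9.8 kcal/mol, is lower than that on the bromo-bearing carbon at oxygen path, 11.5 kcal/mol.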